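Look at what sits on the reacting atoms in this reaction: `FC(F)(F)[C:3]#[N+:8][S-:4].C[C:2]1=[CH:7]CCCC1=O>>C[C@@:2]12C(=O)CCC[C@@H:7]1[C:3](C(F)(F)F)=[N:8][S:4]2`. The step drawn here, read from left to right, is a 1,3-dipolar cycloaddition of a nitrile sulfide to an alkene.

Take the nitrile sulfide, `FC(F)(F)[C:3]#[N+:8][S-:4]`. What do you find along its reacting chain? Three atoms in a row: C3, N8 and S4. C3 carries a trifluoromethyl group and is triply bonded to N8. N8 carries a formal positive charge, and S4, at the end of the chain, carries a formal negative charge.

Now the alkene, `C[C:2]1=[CH:7]CCCC1=O`. You are looking at a six-membered ring ketone whose carbon-carbon double bond is C7-C2. What sits on C2? A methyl group and the carbonyl carbon of the ring, so C2 bears no hydrogen. And on C7? One hydrogen and a ring methylene group.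

Which bonds change? Two bonds form. C3-C7 is a new bond from the carbon of the nitrile sulfide to the alkene carbon that bears the hydrogen. S4-C2 is a new bond from the sulfur to the alkene carbon that bears the methyl group. C7-C2 drops to a single bond. C3-N8 is a triple bond on the left of the arrow and a double bond on the right.

What is new in the product, `C[C@:2]12[S:4][N:8]=[C:3](C(F)(F)F)[C@H:7]1CCCC2=O`? It has a five-membered ring of C2, C7, C3, N8 and S4, and this ring shares C7-C2 with the six-membered ring. C2 now bears S4 beside its methyl group and the carbonyl carbon, and C7 bears C3 beside its hydrogen.

Geometries from B3LYP-D3(BJ)/def2-SVP; on them electronic energies in the gas phase, barriers from the complex of the two partners. From the separated molecules this step's barrier at B3LYP-D3(BJ)/def2-SVP reads -1.9 kcal/mol: the minus sign means that the saddle point lies below them; they first bind to a complex 8.4 kcal/mol below them, and from that complex the barriers here are counted. The depth of the complex is no sharp number here: in a double-zeta basis close partners borrow each other's basis functions, and that lowers both the complex and the transition state by a few kcal/mol against the separated molecules. +0.7 kcal/mol: by so much this step's barrier moves from B3LYP-D3(BJ)/def2-SVP, 6.5 kcal/mol, to B3LYP-D3(BJ)/def2-TZVP, 7.2 kcal/mol. That move has a median of +0.7 kcal/mol in its class (667 steps computed alike) and runs from +0.1 kcal/mol to +1.1 kcal/mol in eight of ten: this step lies inside that span. A next step of this class computed alike: its barrier at B3LYP-D3(BJ)/def2-SVP plus the class's median, give or take 0.6 kcal/mol, is what to expect at B3LYP-D3(BJ)/def2-TZVP: it held in eight of ten or more of these steps. For this step the sum is 7.2 kcal/mol and the barrier at B3LYP-D3(BJ)/def2-TZVP 7.2 kcal/mol: 0.0 kcal/mol apart, within the allowance; without the median added the miss is 0.7 kcal/mol; this step is one of the 667 steps counted.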